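The groups on and next to the reacting atoms can be read from the reaction as drawn: `C=C/[CH:7]=[N+:3](/C)[O-:8].CCS(=O)(=O)[C:1]#[N:4]>>C=C[C@H:7]1[N:3](C)[O:8][C:1](S(=O)(=O)CC)=[N:4]1`. The step drawn here, read from left to right, is a 1,3-dipolar cycloaddition of a nitrone to a nitrile. The nitrone, `C=C/[CH:7]=[N+:3](/C)[O-:8]`, presents a chain of three atoms, C7, N3 and O8. C7 carries one hydrogen and a vinyl group, and a double bond joins it to N3. N3 carries a methyl group and the formal positive charge, while O8, a terminal oxygen, carries the formal negative charge. The vinyl group stands directly on the reacting carbon, and its own carbon-carbon double bond is drawn unchanged on both sides of the arrow. The partner, `CCS(=O)(=O)[C:1]#[N:4]`, is a sulfonyl cyanide, and its reacting unit is the cyano group, in which a triple bond joins C1 to the terminal atom N4. C1 is attached to the sulfur of the sulfonyl group, and that sulfur also bears two oxygens and an ethyl group.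

Two bonds form between the two molecules. C7-N4 joins the nitrone carbon to the cyano nitrogen, and O8-C1 joins the nitrone oxygen to the cyano carbon. Within the nitrone, C7-N3 drops to a single bond. Within the cyano group, N4-C1 drops to a double bond.

What is new in the product, `C=C[C@@H:7]1[N:4]=[C:1](S(=O)(=O)CC)[O:8][N:3]1C`, is a five-membered ring of C7, N3, O8, C1 and N4. C7 now bears hydrogen, the vinyl group, N3 and N4, and it is a stereocentre, drawn in one configuration. C1 bears the sulfonyl group, O8 and the double bond to N4. N3 keeps its methyl group and is drawn neutral, as is O8.

Both barriers count from the separated molecules, at B3LYP-D3(BJ)/def2-SVP, with geometries and harmonic frequencies of that level, as ideal gases at 298.15 K and 1 atm each; in this class two molecules meet at the saddle point. The Gibbs free energy of activation is the electronic barrier plus the changes in zero-point energy and thermal enthalpy, plus the entropy term, which is minus the temperature times the change in entropy. 3.1 kcal/mol in electronic energy, 17.3 kcal/mol in free energy: a correction of +14.2 kcal/mol. Two molecules become one unit at the saddle point, so free motion turns into vibration: the entropy term alone comes to +13.5 kcal/mol. In the 49 reactions counted for this class the median correction is +14.1 kcal/mol, four in five from +13.5 kcal/mol to +14.8 kcal/mol; here it lies inside that range. A margin of 0.7 kcal/mol around the electronic barrier plus 14.1 kcal/mol took in at least four in five of these reactions: keep it for a further reaction. Here: 3.1 kcal/mol plus 14.1 kcal/mol makes 17.2 kcal/mol, against 17.3 kcal/mol computed: 0.1 kcal/mol apart, inside the margin.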